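The reaction as drawn for the methylcarbamoyl member is `CNC(=O)[C:2]([CH2:8][O:9][C:7](OC)=[CH2:1])=[CH2:6]>>CNC(=O)[C:2](=[CH2:8])[CH2:6][CH2:1][C:7](OC)=[O:9]`. Its partner in this pair is `[CH2:1]=[C:7](OC)[O:9][CH2:8][C:2](=[CH2:6])c1ccncc1`, which carries a 4-pyridyl group in the same place. In both molecules C7 bears the methoxy group and O9, and it is doubly bonded to the methylene end C1. C8 links O9 to C2, and C2 is doubly bonded to the methylene end C6. C1-C6 forms and O9-C8 breaks. C7-O9 rises to a double bond, C1-C7 drops to a single bond, C8-C2 rises to a double bond, and C2-C6 drops to a single bond. The one change in the pair is the group on C2. C2 is an end of neither the forming nor the breaking bond, yet it is bonded to C6 and to C8, one end of each. At the transition state the reacting atoms of both members form a ring of six atoms in a boat, lying roughly as in the boat form of cyclohexane, not as in its chair form.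

From the structures alone the forecaster reasoned that the forming bond would lag behind the breaking one. It reasoned that cationic character would spread over C2 and its neighbours. C2 was thought to sit at a node of that fragment, so a group there should push or pull only weakly. The forecaster thought the 4-pyridyl ring would stay conjugated with C2 to a similar degree along the path and would have scarcely any effect on the barrier. The forecaster pictured the amide hydrogen of the methylcarbamoyl group in contact with the oxygen that would be gaining negative charge in the boat. It reasoned that the carbonyl would also help C2 tolerate the loosening of the allyl system. The forecaster concluded that the methylcarbamoyl member would have the lower barrier, and it guessed a figure for the gap.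

Unless something else is named, an energy here is an electronic energy at ωB97M-V/def2-TZVP on geometries from B3LYP-D3(BJ)/def2-SVP in the gas phase and a barrier is counted from the reactant at its lowest located minimum. The blind forecast that the methylcarbamoyl member would have the lower barrier holds: the barrier in electronic energy above the reactant at its lowest located minimum at ωB97M-V/def2-TZVP//B3LYP-D3(BJ)/def2-SVP in the gas phase for the methylcarbamoyl member, 24.1 kcal/mol, is lower than that for the 4-pyridyl member, 25.9 kcal/mol. The barrier in electronic energy above the reactant at its lowest located minimum at ωB97M-V/def2-TZVP//B3LYP-D3(BJ)/def2-SVP in the gas phase of the methylcarbamoyl member lies 1.8 kcal/mol below that of the 4-pyridyl member. For the size of that gap, the blind forecast of 1.5 kcal/mol for the gap by which the methylcarbamoyl member would lie below the other, both barriers taken in electronic energy above the reactant at its lowest located minimum at ωB97M-V/def2-TZVP//B3LYP-D3(BJ)/def2-SVP in the gas phase, came out 0.3 kcal/mol too small, which counts as a hit.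

Now the two transition states. By bond order is meant the Wiberg bond order in the IAO basis, at B3LYP-D3(BJ)/def2-SVP. The group on C2 stands beside C6, and the forming bond C1-C6 is the next to ask about. The share of its change in bond order that C1-C6 has made at the transition state of the methylcarbamoyl member, 35%, is larger than that at the transition state of the 4-pyridyl member, 29%. For the breaking bond, O9-C8 stands at 39% of its change in bond order at the transition state of the methylcarbamoyl member, and O9-C8 stands at 44% of its change in bond order at the transition state of the 4-pyridyl member. Within the methylcarbamoyl member, O9-C8 and C1-C6 are about equally far along at the transition state of the methylcarbamoyl member. Taking the forming and the breaking bond as a pair, the mean share of their change in bond order that the two forming and breaking bonds have made at the transition state of the 4-pyridyl member, 37%, and that at the transition state of the methylcarbamoyl member, 37%, are about the same. How evenly the two change is a separate question, and here the synchronicity at the transition state of the 4-pyridyl member, 0.79, is smaller than that at the transition state of the methylcarbamoyl member, 0.96. As for the place of the saddle point on the path, the transition state is early in both members. At the end of the step, the reaction energy in electronic energy between the reactant and the product, each at its lowest located minimum at ωB97M-V/def2-TZVP//B3LYP-D3(BJ)/def2-SVP in the gas phase for the 4-pyridyl member, -37.2 kcal/mol, and that for the methylcarbamoyl member, -37.4 kcal/mol, are about the same. At the level of the geometries themselves, the barrier in electronic energy above the reactant at its lowest located minimum at B3LYP-D3(BJ)/def2-SVP in the gas phase for the methylcarbamoyl member, 18.3 kcal/mol, is lower than that for the 4-pyridyl member, 21.3 kcal/mol.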